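`Clc1cccc(/[N:3]=[CH:8]/[CH:5]=[CH:2]\[CH3:6])c1`

N3 carries a chlorophenyl ring, with the chlorine meta to the nitrogen, and stands double-bonded to C8 in `Clc1cccc(/[N:3]=[CH:8]/[CH:5]=[CH:2]\[CH3:6])c1>>Clc1cccc([NH:3]/[CH:8]=[CH:5]\[CH:2]=[CH2:6])c1`. C8 bears one hydrogen and is joined to C5; C5 is double-bonded to C2, and C2 holds the methyl carbon C6, which bears H6. In the drawn product N3 keeps the chlorophenyl ring, bears the former H6 and is singly bonded to C8, and C6 is a methylene end double-bonded to C2.

The step drawn here, read from left to right, is a [1,5] sigmatropic shift of hydrogen from a methyl group, cis to the imine carbon and facing the lone pair of nitrogen, to the nitrogen of a 1-azadiene, giving a dienamine.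

H6-C6 breaks and H6-N3 forms. C8-N3 drops to a single bond and C5-C8 rises to a double bond. C2-C5 drops to a single bond and C6-C2 rises to a double bond.

From the structures one would expect the hydrogen to pass across a single closed arrangement of the chain. The forecaster reasoned that the carbon-hydrogen bond would lengthen and the nitrogen-hydrogen bond would shorten in one motion. It concluded that the path should run in a single smooth stage, with the two bonds changing together. The forecaster mistook the methyl carbon, which is allylic, for an unactivated one, and argued that such a carbon and the long way for the hydrogen would cost energy, and that the nitrogen acceptor would give some of it back. The forecaster expected a reaction close to thermoneutral, which should keep the transition state central.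

Now to the calculation. Energies are given in electronic energy at B3LYP-D3(BJ)/def2-SVP in the gas phase and a barrier is counted from the minimum at the reactant end of the path, unless something else is named. Bond orders are Wiberg bond orders in the IAO basis.

The atoms to watch are H6, C6 and N3. 5% into the stretch of the path in which the bonds change, the electronic energy at B3LYP-D3(BJ)/def2-SVP in the gas phase stands at 9.5 kcal/mol above the minimum at the reactant end of the path; H6-N3 is 1.89 Å long (bond order 0.06), H6-C6 is 1.10 Å long (0.88).

Where does the transition state lie? The transition state is reached at 44% of the stretch of the path in which the bonds change. On its position, the blind forecast that the transition state would be central holds: the two forming and breaking bonds have made 50% of their change in bond order at the transition state, on average: by that measure (under 40% early, over 60% late) it is central; where it lies on the way, in per cent of the stretch, is another measure.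

Do H6-N3 and H6-C6 change together or one after the other? H6-N3 has made half of its change by 44% of the stretch of the path in which the bonds change, and H6-C6 has made half of its change by 43% of that stretch. The blind forecast that the two bonds would change together along the path is left without a verdict here.

How many stages does the path have? The forecast that the path would run in one stage holds: along the path the bonds change in one stage.

How high is the barrier? The second level offers a barrier of 29.0 kcal/mol at ωB97M-V/def2-TZVP//B3LYP-D3(BJ)/def2-SVP in the gas phase, in electronic energy, above the minimum at the reactant end of the path. The path's own energies come to a barrier of 25.0 kcal/mol at B3LYP-D3(BJ)/def2-SVP in the gas phase, in electronic energy, above the minimum at the reactant end of the path. The blind forecast of 32.0 kcal/mol for the barrier in electronic energy above the minimum at the reactant end of the path at B3LYP-D3(BJ)/def2-SVP in the gas phase proved 7.0 kcal/mol too high.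

The bonds to read next are again H6-N3 and H6-C6. 94% into the stretch of the path in which the bonds change, the electronic energy at B3LYP-D3(BJ)/def2-SVP in the gas phase stands at 7.2 kcal/mol above the minimum at the reactant end of the path; H6-N3 is 1.02 Å long (bond order 0.82), H6-C6 is 1.90 Å long (0.06).

The point at 94% of that stretch is not the path's end: its energy stands 7.1 kcal/mol above the minimum at the product end of the path.

The calculation gives a 0.1 kcal/mol reaction energy at B3LYP-D3(BJ)/def2-SVP in the gas phase, in electronic energy, between the minima at the two ends of the path.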